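In `c1ccc(OC[C@@:6]2([F:5])[N:7]=[N:3]2)cc1>>c1ccc(OC[C:6][F:5])cc1.[N:7]#[N:3]`, the bonds to be broken are C6-N7 and C6-N3, and none has to be made between atoms that are unconnected on the left. The step drawn here, read from left to right, is a loss of dinitrogen from a diazirine to a carbene. On the left stands one molecule, `[F:5][C:6]1(COc2ccccc2)[N:7]=[N:3]1`, which holds a three-membered ring of C6, N7 and N3. N7 and N3 are joined to each other by a double bond, and each is joined to C6 by a single bond. Outside the ring, C6 carries the fluorine atom F5 and a phenoxymethyl group, attached through its methylene carbon. On the right stand two molecules. The dinitrogen molecule `[N:7]#[N:3]` consists of N7 and N3, and the bond between them, N7-N3, is drawn triple there and double in the ring. The carbene `[F:5][C:6]COc1ccccc1` holds C6, F5 and the phenoxymethyl group, and neither nitrogen atom remains attached to C6. C6 is drawn with four bonds on the left and two on the right, and neither side bears a formal charge. The class is one in which one molecule becomes two; geometries, harmonic frequencies and energies are all computed at B3LYP-D3(BJ)/def2-SVP in the gas phase; both reaction energies are differences between the separate, relaxed molecules of the two sides, product side less reactant side. The correction of this step is -4.4 kcal/mol: its reaction energy is 13.7 kcal/mol in electronic energy and 9.3 kcal/mol with zero-point energy. Zero-point energy is what vibrations hold even at absolute zero; where one molecule splits, some of its vibrations turn into translation and rotation of the two parts, which takes from the product side's zero-point energy. Over 8,144 computed steps of every class in which one molecule becomes two (up to 24 non-hydrogen atoms), the median correction is -3.8 kcal/mol, four in five from -5.0 kcal/mol to -2.4 kcal/mol; for a step whose class is not counted, that gives: electronic reaction energy less 3.8 kcal/mol, margin 1.4 kcal/mol. -4.1 kcal/mol is the median correction of 107 counted steps of this one class; four in five of them lie from -4.4 kcal/mol to -3.2 kcal/mol; this step's own correction lies at the lower end of that range. The reaction energy with zero-point energy of a further step of this class is estimated by its electronic reaction energy less 4.1 kcal/mol, the margin being 0.9 kcal/mol, as far as that range reaches from the median; what the margin covers is the correction's spread, not the error of a reaction energy. On this step, by the count of molecules alone, 13.7 kcal/mol less 3.8 kcal/mol gives 9.9 kcal/mol, 0.6 kcal/mol from the computed 9.3 kcal/mol: inside the count's margin of 1.4 kcal/mol. The class's rule on this step: 13.7 kcal/mol less 4.1 kcal/mol gives 9.6 kcal/mol, 0.3 kcal/mol from the computed 9.3 kcal/mol, inside the class's margin of 0.9 kcal/mol; here the class's rule comes nearer. This step's electronic reaction energy is better taken from ωB97M-V/def2-TZVP, which on the same geometries gives +6.7 kcal/mol.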